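`FC(F)(F)[C:5]#[N+:3][O-:4].C=CCN1C(=O)[CH:9]=[CH:7]C1=O`

Notes on this one, for later. The bonds to be made are C5-C9 and O4-C7, and this is the drawing to read them from: `FC(F)(F)[C:5]#[N+:3][O-:4].C=CCN1C(=O)[CH:9]=[CH:7]C1=O>>C=CCN1C(=O)[C@@H:9]2[C:5](C(F)(F)F)=[N:3][O:4][C@@H:7]2C1=O`. No drawn bond is lost outright: C9-C7 drops to a single bond, and C5-N3 drops to a double bond. The formal charges on N3 and O4 are gone in the drawn product. The step drawn here, read from left to right, is a 1,3-dipolar cycloaddition of a nitrile oxide to an alkene.

Now the partners. C5 carries the trifluoromethyl group. C9 and C7 are the two alkene carbons, each next to a carbonyl group, in a five-membered ring whose nitrogen bears an allyl group. The double bond of that allyl group stays as it is in the drawing. C5, N3, O4, C7 and C9 end up as a new five-membered ring, which shares C9-C7 with the ring whose nitrogen bears the allyl group. At the saddle point the reacting atoms form a ring of five atoms.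

That saddle point and the minima on both sides were optimised at B3LYP-D3(BJ)/def2-SVP, and every other level here is a single point on those structures. Which way does the barrier shift with each change of level, and by how much? How high is it at each level? And what about the reaction energy?

For the energies, unless something else is named, an energy here is an electronic energy at B3LYP-D3(BJ)/def2-SVP in the gas phase and a barrier is counted from the separated molecules.

Start with the level that keeps the functional and changes the basis set. Set against B3LYP-D3(BJ)/def2-SVP, B3LYP-D3(BJ)/def2-TZVP//B3LYP-D3(BJ)/def2-SVP raises the barrier, counted from the separated molecules, by 4.0 kcal/mol; both barriers are in electronic energy in the gas phase. Next come two other functionals, both on that same basis set. Set against B3LYP-D3(BJ)/def2-SVP, M06-2X/def2-TZVP//B3LYP-D3(BJ)/def2-SVP raises the barrier, counted from the separated molecules, by 8.5 kcal/mol; both barriers are in electronic energy in the gas phase. Set against B3LYP-D3(BJ)/def2-SVP, ωB97X-D/def2-TZVP//B3LYP-D3(BJ)/def2-SVP raises the barrier, counted from the separated molecules, by 8.0 kcal/mol; both barriers are in electronic energy in the gas phase.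

Now the barriers themselves, in the same order of levels. Level after level on the same structures (the saddle point and the minima on both sides, from B3LYP-D3(BJ)/def2-SVP), the barrier in electronic energy above the separated molecules in the gas phase reads 4.4 kcal/mol at B3LYP-D3(BJ)/def2-SVP, 8.4 kcal/mol at B3LYP-D3(BJ)/def2-TZVP, 12.9 kcal/mol at M06-2X/def2-TZVP and 12.4 kcal/mol at ωB97X-D/def2-TZVP.

Then the whole step, from the separate starting molecules to the fused product. The step comes out with a reaction energy that comes to -47.5 kcal/mol between the separate, relaxed molecules of the two sides, in electronic energy at B3LYP-D3(BJ)/def2-SVP in the gas phase. Taking the levels in the same order, there is then a reaction energy that comes to -42.0 kcal/mol between the separate, relaxed molecules of the two sides, in electronic energy at B3LYP-D3(BJ)/def2-TZVP//B3LYP-D3(BJ)/def2-SVP in the gas phase. Next in that order comes a reaction energy that comes to -50.2 kcal/mol between the separate, relaxed molecules of the two sides, in electronic energy at M06-2X/def2-TZVP//B3LYP-D3(BJ)/def2-SVP in the gas phase. The last of the four is a reaction energy that comes to -48.6 kcal/mol between the separate, relaxed molecules of the two sides, in electronic energy at ωB97X-D/def2-TZVP//B3LYP-D3(BJ)/def2-SVP in the gas phase.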